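I start where the forecaster started. It could see the structures and the list of bonds that change. It could see the level and the medium as well. It could see no number at all. So I take the same view and write the step down: `C[C:9](=O)[O:8]/[C:5](C)=[CH:3]\[C:2](c1ccc(C#N)cc1)=[O:6]>>C[C:9](=O)[O:6]/[C:2](c1ccc(C#N)cc1)=[CH:3]\[C:5](C)=[O:8]`.

As drawn, from left to right, this step is a 1,5-shift of an acyl group between the two oxygens of an enol ester of a 1,3-dicarbonyl compound.

I read the left side atom by atom. C9 is the carbonyl carbon of the acyl group, and it carries a methyl group. C9 is bonded to O8. O8 is bonded to C5, and C5 also carries a methyl group. C5 is double bonded to C3. C3 is bonded to C2. C2 carries the aryl ring with its cyano group, and it is double bonded to O6. Now the right side. C9 is bonded to O6, and O8 is a carbonyl oxygen on C5. So O6-C9 forms and O8-C9 breaks. The drawing demands more. C2-C3 rises to a double bond, and C5-O8 rises to a double bond. O6-C2 drops to a single bond, and C3-C5 drops to a single bond. The chain of C5, C3 and C2 links the two oxygens. That much is plain from the drawing.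

Now the forecaster's reasoning, which I retell and leave as it stood. The forecaster pictured the acyl group spanning that chain in a cyclic arrangement. It reasoned that O6 would attack C9 as O8 departed. It thought that the double bonds of the chain would shift in concert. It assumed that no bond would break completely before the new one formed. It pictured C9 as a tetrahedral carbon partly bonded to both oxygens. The forecaster reasoned that two oxygens on a nearly symmetric framework would give a roughly symmetric transition state. It expected a central transition state. It expected both partial carbon-oxygen bonds to be stretched, with the forming O6-C9 marginally longer than the breaking O8-C9.

The barrier came next in its reasoning. The forecaster judged that a tetrahedral carbon inside a planar conjugated ring would be costly. It thought that the cyano-bearing ring would draw electron density away from O6. That should make O6 a poorer nucleophile and push the barrier up. It reasoned that the methyl group on C5 would make O8 a somewhat poorer leaving group.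

I add no guess of mine. I open the calculation and take one question at a time.

I begin with the new bond, where the path gives O6-C9 at 1.40 Å at the product end of the path. The saddle point shows O6-C9 at 1.75 Å at the transition state. The forecast of 1.97 Å for O6-C9 came out 0.22 Å too long.

Now the bond that breaks. The path starts from O8-C9 at 1.39 Å at the reactant end of the path. The optimised saddle point has O8-C9 at 1.75 Å at the transition state. The forecast of 1.93 Å for O8-C9 came out 0.18 Å too long. O6-C9 at the transition state, 1.75 Å, and O8-C9, 1.75 Å, are about the same.

How far have the two bonds come? I need a measure for that. By bond order is meant the Wiberg bond order in the IAO basis, by charge the IAO charge, at B3LYP-D3(BJ)/def2-SVP. At the saddle point I find an O6-C9 bond order of 0.46 at the transition state and an O8-C9 bond order of 0.46. O6-C9 stands at 48% of its change in bond order. O8-C9 stands at 53% of its change in bond order. The two forming and breaking bonds have made 50% of their change in bond order on average. The structure carries a synchronicity of 0.95 at the transition state. The blind forecast that the transition state would be central holds: the transition state is central.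

I follow the whole path next. Along the path the bonds change in one stage. Along the path O8-C9 and O6-C9 change together.

The chain comes next. Its two carbon-carbon bonds stand at a C2-C3 bond order of 1.35 at the transition state and a C3-C5 bond order of 1.34. Its two carbon-oxygen bonds stand at an O6-C2 bond order of 1.37 and a C5-O8 bond order of 1.41.

Then the charges, each atom at both points. The migrating carbon starts as C9 with a charge of 0.54 e at the reactant end of the path and appears as C9 with a charge of 0.55 e at the transition state. The oxygen that lets go starts as O8 with a charge of -0.33 e at the reactant end of the path and appears as O8 with a charge of -0.39 e at the transition state. The oxygen that takes over starts as O6 with a charge of -0.44 e at the reactant end of the path and appears as O6 with a charge of -0.40 e at the transition state.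

One question remains: how high is the climb? Energies are given in free energy (low modes after Grimme, 1 M) at M06-2X/def2-TZVP//B3LYP-D3(BJ)/def2-SVP in the gas phase, unless something else is named, and a barrier is counted from the minimum at the reactant end of the path. The two ends of the path come with a -0.3 kcal/mol reaction energy in free energy (low modes after Grimme, 1 M) between the minima at the two ends of the path at M06-2X/def2-TZVP//B3LYP-D3(BJ)/def2-SVP in the gas phase. For the climb to the saddle point, the calculation gives a barrier of 16.2 kcal/mol in free energy (low modes after Grimme, 1 M) above the minimum at the reactant end of the path at M06-2X/def2-TZVP//B3LYP-D3(BJ)/def2-SVP in the gas phase. The blind forecast of 31.0 kcal/mol for the barrier in free energy (low modes after Grimme, 1 M) above the minimum at the reactant end of the path at M06-2X/def2-TZVP//B3LYP-D3(BJ)/def2-SVP in the gas phase came out 14.8 kcal/mol too high.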